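`Cc1cn(-c2c([CH:6]=[O:2])c(C)nn2-c2ccccc2)cn1.[RuH:4]<-1<-2<-3<-4<-5<-6([O]CC[NH:3]6C)<-[cH]6[cH]1[c]2(C(C)C)[cH]5[cH]4[c]63C`

A: The organic partner is an aldehyde, its C6-O2 group bonded to a pyrazole ring that also carries a methyl group, a phenyl group and a methylimidazole ring. Here it stands with its ruthenium partner: `Cc1cn(-c2c([CH:6]=[O:2])c(C)nn2-c2ccccc2)cn1.[RuH:4]<-1<-2<-3<-4<-5<-6([O]CC[NH:3]6C)<-[cH]6[cH]1[c]2(C(C)C)[cH]5[cH]4[c]63C>>Cc1cn(-c2c([CH2:6][OH:2])c(C)nn2-c2ccccc2)cn1.[Ru:4]<-1<-2<-3<-4<-56(<-[c]7([cH]1[cH]2[c]5([cH]3[cH]74)C)C(C)C)[O]CC[N:3]6C`

B: The step is the reduction of a carbonyl group by a ruthenium hydride and the amine bound beside it.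

A: What sits on the metal?

B: At the start Ru4 bears cymene and an amino alkoxide. H4 is bonded to Ru4, and H3 to N3, the nitrogen that also carries a methyl group and the chain to the alkoxide oxygen. Arrows in the drawing mark atoms through which ligands lend electrons to the metal, and neighbouring carbons with arrows are held side-on as one unit.

A: Which bonds change?

B: In the drawing C6-H4 and O2-H3 form, and Ru4-H4 and N3-H3 break. Both geometries and energies were taken from OrbMol v2 (a neural network potential). At the start and at the end the two molecules form one complex.

A: The forecaster saw the drawing, the kind of step, the method and a note on the starting form, and no number. The forecaster judged that the hydride H4 on the metal and the acidic proton H3 on N3 formed a bifunctional pair suited to the polar carbonyl. It reasoned that the outset was already a hydrogen-bonded encounter complex, with H3 held to O2, and it expected a small barrier, helped by an unhindered, electrophilic aldehyde on what it mistook for an electron-poor pyrazole, a ring that is in fact a π donor to a carbonyl at this position. It weighed a favourable contact between the aromatic ring and the cymene at the top against mild crowding from the methyl on N3 and some stabilising conjugation of the carbonyl with its ring. It expected hydride transfer to lead and proton transfer to lag in one asynchronous, concerted step, with C6-H4 still long and Ru4-H4 stretched only a little at the top. It reasoned that the carbonyl gained strong bonds while the metal lost its hydride, a loss partly repaid by donation from the amido nitrogen and the alkoxide oxygen. It also counted on the product alcohol forming a hydrogen bond to one of those basic atoms, and it judged the step mildly exothermic, as suits an aldehyde.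

B: OrbMol v2 aims to copy ωB97M-V/def2-TZVPD; a small network taught at this level on like steps corrected the electronic energies. The electronic energies include no zero-point energy, while a hydrogen moves in this step. Numbers mean gas-phase electronic energy, counted from the starting minimum.

A: This step has a barrier of 16.2 kcal/mol.

B: The barrier is counted from a single conformer and arrangement of the partners, and a lower one is not ruled out.

A: And the finish?

B: Counted from the start, the final form is 2.5 kcal/mol lower. On the barrier the forecaster said 7.0 kcal/mol, which is 9.2 kcal/mol too low. On end minus start the forecaster gave -4.0 kcal/mol, which is 1.5 kcal/mol too low.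

A: What does the top look like?

B: The hydride still bridges metal and carbon at the transition state, nearer to carbon, while the proton is on the move. C6-H4 measures 1.21 Å at the top, and Ru4-H4 is 1.99 Å at the top. O2-H3 stands at 1.45 Å at the top, and N3-H3 is 1.11 Å at the top. At the top O2-C6 stands at 1.32 Å, and Ru4-N3 stands at 2.12 Å at the top. The angle Ru4-H4-C6 is 151° at the top, and the angle N3-H3-O2 is 169° at the top.

A: How did the forecaster fare on the hydride?

B: On C6-H4 at the saddle the forecaster named 1.60 Å, which is 0.39 Å too long. The guess for Ru4-H4 at the saddle point, 1.71 Å, came out 0.28 Å too short.

A: Which arrangement of the partners was followed?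

B: The aromatic ring on C6 faces the ring ligand of Ru4, and the opposite arrangement was not computed. No bond lengths are given for the start and the end, as too few were checked.

A: And along the path?

B: A stop on the way, at an ion pair in which only the hydride has moved, is not ruled out by this method, and it would mean a second saddle point. The earlier and later steps of the cycle were left out.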